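Start at the reactant end of the path, where every bond of the ring is still intact. The reaction as drawn: `O=[c:4]1[o:5][c:6](-c2ccc(-c3ccncc3)s2)[n:7][s:3]1>>O=[C:4]=[O:5].c1cc(-c2ccc([C:6]#[N+:7][S-:3])s2)ccn1`. As drawn, from left to right, this step is a loss of carbon dioxide from a 1,3,4-oxathiazol-2-one to a nitrile sulfide.

The reactant `O=[c:4]1[o:5][c:6](-c2ccc(-c3ccncc3)s2)[n:7][s:3]1` is three rings in a chain. At one end of the chain stands a five-membered ring of one sulfur, one nitrogen, one oxygen and two carbons. Going round it from the carbonyl carbon, the atoms are C4, O5, C6, N7 and S3, and S3 is bonded back to C4. C4 carries the exocyclic oxygen as a carbonyl group, and its ring neighbours are O5 and S3. C6 has O5 and N7 as ring neighbours and carries the one substituent on this ring: a thiophene, joined through the carbon next to the thiophene sulfur. The other carbon next to that sulfur carries a pyridine, attached through the carbon across the ring from the pyridine nitrogen. None of the five atoms C4, O5, C6, N7 and S3 carries a hydrogen. N7 and S3 carry no group beyond their ring neighbours.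

Now the changes, read off the two sides of the arrow. C6-O5 breaks. S3-C4 breaks. Those are the two bonds that go, and no new bond forms between atoms that were apart. Cutting both splits the ring into two fragments, and every atom of the reactant ends up in one of them. One fragment is C4, O5 and the carbonyl oxygen: this is carbon dioxide, `O=[C:4]=[O:5]`, and C4-O5 gains double-bond character. The other fragment is C6, N7 and S3, still carrying the thiophene and the pyridine on C6: this is the nitrile sulfide `[S-:3][N+:7]#[C:6]c1ccc(-c2ccncc2)s1`. There C6-N7 is drawn as a triple bond. N7 stays bonded to both C6 and S3 and bears a formal positive charge. S3 now has N7 as its one neighbour and bears a formal negative charge. The thiophene and the pyridine are drawn the same on both sides of the arrow.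

How far have C6-O5 and S3-C4 come at the saddle point, and where does that stand among the steps of this class?

Counted from the minimum at the reactant end of the path, the energies are electronic, at B3LYP-D3(BJ)/def2-SVP in the gas phase; how far a bond has come is measured by the share made of its change in Wiberg bond order from end to end of the path. This step's barrier is 34.2 kcal/mol and its reaction energy +7.7 kcal/mol. The saddle point in numbers: C6-O5 2.03 Å (bond order 0.27) and S3-C4 2.21 Å (bond order 0.52). On the mean the two breaking bonds have come 62% of their way at the saddle point; the 144 steps of its class computed alike show a median of 62%, eight of ten between 61% and 62%: this step lies at the upper edge of that span, within a point of its end. Of these steps the half with a reaction energy of +8.4 kcal/mol or under has its saddle points at a median of 62%, the other half at 62%: within a point of each other: in this class the two halves do not part; this step is of the less uphill half. Its class beside two others computed alike, in the order of their median reaction energies; each gives that median and the median of how far the bonds have come at the saddle points: a loss of carbon dioxide from a dioxazolone to an isocyanate (the Lossen type), 206 steps: -46.1 kcal/mol, 45%; a transfer of two hydrogens from an amine borane to a carbonyl group, 148 steps: -16.1 kcal/mol, 38%; this step's class, 144 steps: +8.4 kcal/mol, 62%. In 100 of every 100 steps of this step's class the bond that stands in C6-O5's place is further along at the saddle point than the one in S3-C4's, in 0 the other way round; in 0 the two are level or no call can be made; in this step C6-O5 is the further along. Within one point of the median of this step's class: there lie eight of ten or more of its steps, and so much a next step of the class has to allow for. On the same geometries the more reliable ωB97M-V/def2-TZVP gives this step a barrier of 42.6 kcal/mol and a reaction energy of +18.2 kcal/mol. At ωB97M-V/def2-TZVP the median reaction energy for this step's class would be about +17 kcal/mol in place of +8.4 kcal/mol.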